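Which atoms make up the ring in which the bonds change? The reaction as drawn is the place to look: `C[C:1](C#N)=[N+:9]=[N-:3].C/[CH:7]=[N:4]/c1ccc(Cl)cc1>>C[C@:1]1(C#N)[N:9]=[N:3][N:4](c2ccc(Cl)cc2)[C@H:7]1C`. At the saddle point the reacting atoms form a ring of five atoms, and the labels name them: C1, N9, N3, N4 and C7. What does each atom bring? C1 carries a methyl group and a cyano group and is doubly bonded to N9, which is doubly bonded to the terminal N3. C7 carries a methyl group and a hydrogen and is doubly bonded to N4, and N4 carries the chlorophenyl ring. Two bonds form, C1-C7 and N3-N4. C1-N9 drops to a single bond, and C7-N4 drops to a single bond.

As drawn, from left to right, this step is a 1,3-dipolar cycloaddition of a diazo compound to an imine.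

What does a barrier for this step mean, and at which level is it taken? The saddle point and the minima on both sides were optimised at B3LYP-D3(BJ)/def2-SVP in the gas phase. Every other level here is a single point on those geometries: the structures stay, and the energy alone is worked out anew. Two questions are open. How far does each other level differ from the geometry's own level for this saddle point? And what, then, are the barriers themselves? Before any energy enters, its terms have to be known: unless the sentence names something else, read every energy as electronic energy at B3LYP-D3(BJ)/def2-SVP in the gas phase and every barrier as measured from the separated molecules.

The differences come ahead of the barriers, one level at a time. Two of the levels share a basis set, and they are taken in turn. What does the one without the added term in its name do? With B3LYP-D3(BJ)/def2-SVP as the reference, B3LYP/6-31G(d)//B3LYP-D3(BJ)/def2-SVP gives a barrier, counted from the separated molecules, that is 8.4 kcal/mol higher, in electronic energy in the gas phase. The next question goes to the other level on that basis set. With B3LYP-D3(BJ)/def2-SVP as the reference, B3LYP-D3(BJ)/6-31G(d)//B3LYP-D3(BJ)/def2-SVP gives a barrier, counted from the separated molecules, that is 2.0 kcal/mol lower, in electronic energy in the gas phase. That leaves the level with another functional and another basis set. With B3LYP-D3(BJ)/def2-SVP as the reference, M06-2X/6-311+G(d,p)//B3LYP-D3(BJ)/def2-SVP gives a barrier, counted from the separated molecules, that is 2.0 kcal/mol higher, in electronic energy in the gas phase.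

Differences alone leave the barriers unstated, so what are they? The geometry's own level comes to a barrier of 16.6 kcal/mol above the separated molecules, in electronic energy at B3LYP-D3(BJ)/def2-SVP in the gas phase. In the same order as before, the calculation next has a barrier of 25.0 kcal/mol above the separated molecules, in electronic energy at B3LYP/6-31G(d)//B3LYP-D3(BJ)/def2-SVP in the gas phase. The second level on that basis set brings a barrier of 14.6 kcal/mol above the separated molecules, in electronic energy at B3LYP-D3(BJ)/6-31G(d)//B3LYP-D3(BJ)/def2-SVP in the gas phase. For the last level, the saddle point stands at a barrier of 18.6 kcal/mol above the separated molecules, in electronic energy at M06-2X/6-311+G(d,p)//B3LYP-D3(BJ)/def2-SVP in the gas phase.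

One quantity remains to be asked for: what lies between the two ends of the step, the reactants and the ring product? The geometry's own level assigns a reaction energy of -22.8 kcal/mol between the separate, relaxed molecules of the two sides, in electronic energy at B3LYP-D3(BJ)/def2-SVP in the gas phase. Taking the levels in the same order, the next entry is a reaction energy of -14.2 kcal/mol between the separate, relaxed molecules of the two sides, in electronic energy at B3LYP/6-31G(d)//B3LYP-D3(BJ)/def2-SVP in the gas phase. Then comes a reaction energy of -23.6 kcal/mol between the separate, relaxed molecules of the two sides, in electronic energy at B3LYP-D3(BJ)/6-31G(d)//B3LYP-D3(BJ)/def2-SVP in the gas phase. The last level assigns a reaction energy of -25.8 kcal/mol between the separate, relaxed molecules of the two sides, in electronic energy at M06-2X/6-311+G(d,p)//B3LYP-D3(BJ)/def2-SVP in the gas phase.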